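`COC(=O)[C:9]([C:1](C(F)F)=[CH2:6])=[N+:4]=[N-:5]`

Which bonds have to be made and broken, at C6-N5, C1-C9 and C6-C1? Read them off the drawing: `COC(=O)[C:9]([C:1](C(F)F)=[CH2:6])=[N+:4]=[N-:5]>>COC(=O)[C:9]1=[C:1](C(F)F)[CH2:6][N:5]=[N:4]1`. As drawn, from left to right, this step is a 1,5-electrocyclisation of a vinyldiazo compound to a 3H-pyrazole. What do you have on the left? It is `[CH2:6]=[C:1]([C:9](=[N+:4]=[N-:5])C(=O)OC)C(F)F`, an open chain. C9 is the diazo carbon: it carries the methyl ester group, C1 and the two nitrogens, N4 with the formal positive charge and N5, the terminal one, with the formal negative charge. C1 carries a difluoromethyl group and a double bond to C6, and C6 is a methylene end with two hydrogens. And on the right? You have `COC(=O)[C:9]1=[C:1](C(F)F)[CH2:6][N:5]=[N:4]1`, with one ring of five atoms and no formal charges. Now take the bonds one at a time. C6-N5 forms: that is the new bond, and it joins the two ends of the chain. C6-C1 drops to a single bond. C1-C9 rises to a double bond. Is any bond gone altogether? None is. You can read one further change off the drawing, at the carbon-nitrogen bond of the diazo unit, drawn double on the left and single on the right. By reaction energy is meant the difference between the reactant and the product, each at its lowest located minimum; the comparison is of electronic energies in the gas phase; both levels are run on one set of geometries, from B3LYP-D3(BJ)/def2-SVP. This step's reaction energy is -2.6 kcal/mol at M06-2X/def2-TZVP and -6.9 kcal/mol at ωB97M-V/def2-TZVP, a shift of -4.3 kcal/mol. Among the 97 steps counted for this class, the median shift is -3.8 kcal/mol and eight of ten fall between -4.5 kcal/mol and -3.5 kcal/mol; this step, one of those counted, lies inside that span. As to a further step of the class, the estimate of the reaction energy at ωB97M-V/def2-TZVP is the value at M06-2X/def2-TZVP less 3.8 kcal/mol, give or take 0.7 kcal/mol, as far as that span reaches from the median; the margin is on the shift between the two levels alone, not on how accurate either level is. For this step the rule yields -2.6 kcal/mol less 3.8 kcal/mol, that is -6.4 kcal/mol; the calculation at ωB97M-V/def2-TZVP has -6.9 kcal/mol, a gap of 0.5 kcal/mol, inside the margin.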